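Notes to self on the ring expansion `C=[C:4]1C[N@@H+:7]1/[C:6]([O-])=[N:9]/N>>C=[C:4]1C[NH:7][C:6](=O)[N:9]1N`. Bonds to track: N9-C4 forms and N7-C4 breaks. That is the whole drawn skeleton change, plus a reshuffle around C6.

Reading the reactant `C=[C:4]1C[N@@H+:7]1/[C:6]([O-])=[N:9]/N`: C4 carries the exocyclic methylene group and sits in a three-membered ring with a ring methylene carbon and N7. N7 is protonated and formally positive, and it also holds C6. C6 bears the formally negative oxygen and is drawn with a double bond to N9, which carries the terminal amino group. In the product `C=[C:4]1C[NH:7][C:6](=O)[N:9]1N` both formal charges are gone, C6 is a carbonyl carbon, N9-C6 drops to a single bond, and C4 has been handed from N7 to N9. Counting round the product ring gives C4, the methylene carbon, N7, C6 and N9, so the three-membered ring has become a five-membered one.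

At the saddle point the reacting atoms C4, N7, C6 and N9 form a ring of four atoms: C4 leaves N7 and arrives at N9, with C6 as the bridge between the two nitrogens.

Questions for these notes: how high is the barrier at the level where the geometries were optimised? How does that number move when other levels are put on the same saddle point and minima? What does the dispersion term do here?

Convention before any energies: what follows is electronic energy at B3LYP-D3(BJ)/def2-SVP in the gas phase wherever nothing else is named, with each barrier counted from the minimum at the reactant end of the path.

For the migration of C4 the calculation gives a barrier of 24.6 kcal/mol in electronic energy above the minimum at the reactant end of the path at B3LYP-D3(BJ)/def2-SVP in the gas phase. For the overall change the calculation gives a reaction energy of -81.5 kcal/mol in electronic energy between the minima at the two ends of the path at B3LYP-D3(BJ)/def2-SVP in the gas phase.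

Next, the same functional with the dispersion correction taken off. Here the calculation gives a barrier of 25.3 kcal/mol in electronic energy above the minimum at the reactant end of the path at B3LYP/def2-SVP//B3LYP-D3(BJ)/def2-SVP in the gas phase. The matching value for the overall change is a reaction energy of -80.4 kcal/mol in electronic energy between the minima at the two ends of the path at B3LYP/def2-SVP//B3LYP-D3(BJ)/def2-SVP in the gas phase. As for the correction itself, at B3LYP-D3(BJ)/def2-SVP, in electronic energy, the D3(BJ) dispersion term moves the barrier, counted from the minimum at the reactant end of the path, by 0.7 kcal/mol, which counts as about the same.

Then the other functional, with the other basis set. The calculation gives a barrier of 28.0 kcal/mol in electronic energy above the minimum at the reactant end of the path at ωB97M-V/def2-TZVP//B3LYP-D3(BJ)/def2-SVP in the gas phase. Beside it stands a reaction energy of -78.0 kcal/mol in electronic energy between the minima at the two ends of the path at ωB97M-V/def2-TZVP//B3LYP-D3(BJ)/def2-SVP in the gas phase. Against the geometry's own level, going from B3LYP-D3(BJ)/def2-SVP to ωB97M-V/def2-TZVP//B3LYP-D3(BJ)/def2-SVP, in electronic energy in the gas phase, raises the barrier, counted from the minimum at the reactant end of the path, by 3.3 kcal/mol.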